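Start with the structures as drawn, and look at what sits on and next to the reacting atoms: `C[N+:8](=[CH2:1])[N-:4]C(=O)C(F)(F)F.CC(=O)[C:3](C)=[CH2:5]>>CC(=O)[C@@:3]1(C)[CH2:1][N:8](C)[N:4](C(=O)C(F)(F)F)[CH2:5]1`. As drawn, from left to right, this step is a 1,3-dipolar cycloaddition of an azomethine imine to an alkene.

What do you see on the left? The azomethine imine `[CH2:1]=[N+:8](C)[N-:4]C(=O)C(F)(F)F` has a chain of three atoms: C1, N8 and N4. C1 is a methylene end, double-bonded to N8. N8 carries a methyl group and the formal plus charge. N4 is bonded to N8 and carries the formal minus charge and a trifluoroacetyl group, attached through that group's carbonyl carbon.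

And the alkene? In `[CH2:5]=[C:3](C)C(C)=O`, C3 bears a methyl group and an acetyl group and is double-bonded to C5, a methylene end. The ketone carbon of the acetyl group is bonded directly to C3.

Which atoms meet? C1 bonds to C3, the alkene carbon with the two substituents, and N4 bonds to C5, the methylene end. Two new bonds form: C1-C3 and N4-C5.

What is gone? No bond breaks as drawn. C1-N8 drops to a single bond, and C3-C5 drops to a single bond. The formal charges on N8 and N4 are gone as well.

What do you have on the right? The product `CC(=O)[C@@:3]1(C)[CH2:1][N:8](C)[N:4](C(=O)C(F)(F)F)[CH2:5]1` is a neutral molecule built around a five-membered ring of three carbons and two adjacent nitrogens. C3 is a stereocentre in this product, and it is drawn with one defined configuration.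

Reaction energies are differences between the separate, relaxed molecules of the two sides; electronic energies in the gas phase are used throughout; the geometries come from B3LYP-D3(BJ)/def2-SVP and stay the same at both levels. This step's reaction energy reads -41.6 kcal/mol at B3LYP-D3(BJ)/def2-SVP and -43.0 kcal/mol at ωB97M-V/def2-TZVP: the reaction energy shifts by -1.4 kcal/mol. For this class (494 counted steps), shifts run from -2.9 kcal/mol to -0.6 kcal/mol in eight cases of ten, with a median of -2.0 kcal/mol; this step is among those counted and lies inside that span. On a further step of the class, its reaction energy at B3LYP-D3(BJ)/def2-SVP less 2.0 kcal/mol stands for the one at ωB97M-V/def2-TZVP, with a margin of 1.4 kcal/mol (how far that span reaches from its median); that margin is on the change of level alone; the margin, 1.4 kcal/mol, is more than half of the median's 2.0 kcal/mol: the rule tells which way the reaction energy shifts rather than by how much. Applied to this step, the rule turns -41.6 kcal/mol into -43.6 kcal/mol (less 2.0 kcal/mol); the calculation at ωB97M-V/def2-TZVP has -43.0 kcal/mol, a gap of 0.6 kcal/mol, inside the margin; the rule aside, 1.4 kcal/mol separates the value at B3LYP-D3(BJ)/def2-SVP from the value at ωB97M-V/def2-TZVP.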